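`Clc1cccc(C(c2cccc(Cl)c2)[S@H+:9][SiH2-:6])c1>>Clc1cccc(C(c2cccc(Cl)c2)[S:9][SiH3:6])c1`

`CCC(CC)[S@@H+:9][SiH2-:6]>>CCC(CC)[S:9][SiH3:6]`

Each of the two reactions drawn here, read from left to right, is a shift of a hydrogen from sulfur to silicon in the Lewis adduct of a silylene with a single thiol molecule, the second half of the insertion into the S-H bond, computed in the gas phase.

One thing differs between the two structures: the pair of groups on the carbon bound to S9. In the 3-chlorophenyl member that carbon carries two 3-chlorophenyl rings, in the ethyl member two ethyl groups, and in both it also carries one hydrogen. This carbon is unlabelled and has no bond that forms or breaks, but it is the direct neighbour of S9, a reacting atom. The varied groups therefore sit next to a reacting atom, not on one. In the 3-chlorophenyl member each chlorine stands meta to the ring's link to that carbon.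

Now the reacting part, the same in both. In the reactant, S9 has three bonds, to the carbon, to Si6 and to H9, and a formal positive charge. Si6 carries two hydrogens besides its bond to S9, and a formal negative charge. So each reactant is a neutral molecule with separated formal charges. Si6-H9 forms and S9-H9 breaks. Si6-S9 is drawn as a single bond on both sides. Each product is a neutral sulfide with no formal charges: S9 has two bonds, to the carbon and to Si6, and Si6 now bears three hydrogens, a silyl group.

Which barrier is the lower is said only for gaps over 1.0 kcal/mol; for either member a barrier is the height above the reactant at its lowest located minimum; the geometries come from B3LYP-D3(BJ)/def2-SVP for both kinds of energy, the harmonic frequencies from the same level; all barriers here come from one level, B3LYP-D3(BJ)/def2-SVP, in the gas phase; to get the zero-point-corrected energy, the harmonic vibrations' zero-point energy is added to the electronic energy.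

In electronic energy one finds a barrier of 15.4 kcal/mol for the 3-chlorophenyl member and of 16.3 kcal/mol for the ethyl member: the two lie 0.9 kcal/mol apart, too close to call.

In the zero-point-corrected energy the barrier is 12.9 kcal/mol for the 3-chlorophenyl member and 14.1 kcal/mol for the ethyl member: the 3-chlorophenyl member has the lower barrier, by 1.2 kcal/mol.

Going from electronic energy to the zero-point-corrected energy, the barrier of the 3-chlorophenyl member moves by -2.5 kcal/mol, that of the ethyl member by -2.2 kcal/mol; taken as the ethyl member's barrier less the 3-chlorophenyl member's, the gap is +0.9 kcal/mol in electronic energy and +1.2 kcal/mol in the zero-point-corrected energy, a move of 0.3 kcal/mol.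

Taking the counted pairs of the class together, 123 pairs of 117 reactions, the sizes of the moves have these medians: 2.3 kcal/mol for a barrier, 0.1 kcal/mol for a gap; for eight of ten gaps the move is 0.2 kcal/mol or less; of the 50 pairs with a called gap in electronic energy the order is the same in the zero-point-corrected energy for 49, the other way round for none and too close to call for 1; the class's count takes in this pair too.

Should a further pair of this class come up, the gap in electronic energy carries over to the zero-point-corrected energy as it is, within 0.2 kcal/mol in eight cases of ten; a single barrier is another matter: its median move, 2.3 kcal/mol, is at least twice the gap's, 0.1 kcal/mol; these numbers leave aside how near the harmonic treatment comes to the truth.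

This pair's own move of the gap, 0.3 kcal/mol, lies beyond the 0.2 kcal/mol that covers eight cases of ten; in electronic energy the two are too close to call; in the zero-point-corrected energy the 3-chlorophenyl member has the lower barrier.

How often such an estimate holds was counted on some computed cases of the class; for further cases it may hold less often.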